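Take the methyl member as drawn: `CCC(=O)[N-:4][N+:1](C)=[CH2:5].C[C:8]#[CH:9]>>CCC(=O)[N:4]1[N:1](C)[CH2:5][C:8](C)=[CH:9]1`. On one side stands `CCC(=O)[N-:4][N+:1](C)=[CH2:5]`, where a propanoyl group sits on N4 and N1 carries a methyl group and the methylene end C5. On the other side stands `C[C:8]#[CH:9]`, with a methyl group on C8 and a hydrogen on C9. The second member replaces that alkyne by `OC[C:8]#[CH:9]`, which has a hydroxymethyl group on C8. Nothing else differs.

Where does the change sit relative to the reacting atoms? C5-C8 forms and N4-C9 forms. The varied group stands on C8, one of the four atoms that take a new bond.

What should that group do to the barrier? The forecaster reasoned that the dipole would react best with an alkyne whose empty orbital is lowered. It expected the methyl group to raise that orbital slightly. The hydroxymethyl group should be mildly withdrawing by induction, and that should favour its member slightly. The forecaster argued that a second effect would count for more: the hydroxyl could reach the carbonyl oxygen or N4 at the transition state. It reasoned that the separated alkyne would have only a weak contact to lose. The forecaster concluded that the hydroxymethyl member would have the lower barrier, and it guessed a figure for the gap.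

Unless something else is named, an energy here is an electronic energy at ωB97M-V/def2-TZVP on geometries from B3LYP-D3(BJ)/def2-SVP in the gas phase and a barrier is counted from the separated molecules. The blind forecast that the hydroxymethyl member would have the lower barrier holds: the barrier in electronic energy above the separated molecules at ωB97M-V/def2-TZVP//B3LYP-D3(BJ)/def2-SVP in the gas phase for the hydroxymethyl member, 12.6 kcal/mol, is lower than that for the methyl member, 15.1 kcal/mol. As for the size of the gap, the blind forecast of 1.5 kcal/mol for the gap by which the hydroxymethyl member would lie below the other, both barriers taken in electronic energy above the separated molecules at ωB97M-V/def2-TZVP//B3LYP-D3(BJ)/def2-SVP in the gas phase, came out 1.0 kcal/mol too small, which counts as a hit. Going from the methyl group to the hydroxymethyl group on C8, the barrier in electronic energy above the separated molecules at ωB97M-V/def2-TZVP//B3LYP-D3(BJ)/def2-SVP in the gas phase of the hydroxymethyl member lies 2.5 kcal/mol below that of the methyl member.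

How long are the two forming bonds at each transition state? The calculation finds C5-C8 at 2.25 Å and N4-C9 at 2.28 Å at the transition state of the methyl member, alongside C5-C8 at 2.30 Å and N4-C9 at 2.26 Å at the transition state of the hydroxymethyl member. Start with C5-C8, the bond that reaches the carbon carrying the varied group: C5-C8 at the transition state of the hydroxymethyl member, 2.30 Å, is longer than that bond at the transition state of the methyl member, 2.25 Å.

What of N4-C9, and of the progress of both bonds? The bond orders are of Wiberg's kind, in the IAO basis, at B3LYP-D3(BJ)/def2-SVP. The two members are about the same in the N4-C9 distance, the mean share of their change in bond order that the two forming bonds have made and the synchronicity, all at the transition state. Within the hydroxymethyl member, C5-C8 and N4-C9 are about equally far along at the transition state of the hydroxymethyl member. The transition state is early in both members.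

Where does the step end? The path closes at the two products, `CCC(=O)N1C=C(C)CN1C` and `CCC(=O)N1C=C(CO)CN1C`. The reaction energy in electronic energy between the separate, relaxed molecules of the two sides at ωB97M-V/def2-TZVP//B3LYP-D3(BJ)/def2-SVP in the gas phase for the hydroxymethyl member, -65.5 kcal/mol, is lower than that for the methyl member, -59.6 kcal/mol.

One further pair of barriers remains. The barrier in electronic energy above the separated molecules at B3LYP-D3(BJ)/def2-SVP in the gas phase for the methyl member, 10.4 kcal/mol, is higher than that for the hydroxymethyl member, 7.7 kcal/mol.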